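Two bonds have to be made in `CC(C)[C:1]#[N+:6][O-:8].CC(C)[C:9]#[CH:7]>>CC(C)[c:1]1[n:6][o:8][c:9](C(C)C)[cH:7]1`: C1-C7 and O8-C9. No bond breaks as drawn. C1 bears one isopropyl group and is joined to N6, which carries a formal positive charge and is bonded to O8, the atom with the formal negative charge. In the other molecule, C9 bears the second isopropyl group and C7 carries the hydrogen. C1 and O8, the two ends of the nitrile oxide, are linked to C7 and C9, the two alkyne carbons. The drawn product therefore has a ring of five atoms, running C1, N6, O8, C9, C7 and back to C1. As drawn, from left to right, this step is a 1,3-dipolar cycloaddition of a nitrile oxide to an alkyne.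

At the saddle point the reacting atoms form a ring of five atoms. That saddle point and the minima on both sides were optimised at B3LYP-D3(BJ)/def2-SVP, and every further level here is a single point on those geometries. How high is the barrier to this ring closure, and what energy separates the two sides? How far do those numbers differ from one level to the next?

The setting, unless another is named: electronic energy, B3LYP-D3(BJ)/def2-SVP, the gas phase, with a barrier measured from the separated molecules. The calculation gives a barrier of 9.0 kcal/mol above the separated molecules, in electronic energy at B3LYP-D3(BJ)/def2-SVP in the gas phase. For the whole step it finds a reaction energy of -82.9 kcal/mol between the separate, relaxed molecules of the two sides, in electronic energy at B3LYP-D3(BJ)/def2-SVP in the gas phase.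

The next single point keeps the basis set and yields a barrier of 14.9 kcal/mol above the separated molecules, in electronic energy at B3LYP/def2-SVP//B3LYP-D3(BJ)/def2-SVP in the gas phase. Going from B3LYP-D3(BJ)/def2-SVP to B3LYP/def2-SVP//B3LYP-D3(BJ)/def2-SVP, in electronic energy in the gas phase, raises the barrier, counted from the separated molecules, by 5.9 kcal/mol. This single point also carries a reaction energy of -76.6 kcal/mol between the separate, relaxed molecules of the two sides, in electronic energy at B3LYP/def2-SVP//B3LYP-D3(BJ)/def2-SVP in the gas phase.

A change of basis set is the following case, with a barrier of 7.5 kcal/mol above the separated molecules, in electronic energy at B3LYP-D3(BJ)/6-31G(d)//B3LYP-D3(BJ)/def2-SVP in the gas phase. Here, going from B3LYP-D3(BJ)/def2-SVP to B3LYP-D3(BJ)/6-31G(d)//B3LYP-D3(BJ)/def2-SVP, in electronic energy in the gas phase, lowers the barrier, counted from the separated molecules, by 1.5 kcal/mol. The step itself comes out with a reaction energy of -86.1 kcal/mol between the separate, relaxed molecules of the two sides, in electronic energy at B3LYP-D3(BJ)/6-31G(d)//B3LYP-D3(BJ)/def2-SVP in the gas phase.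

The remaining single point changes functional and basis set at once and arrives at a barrier of 15.7 kcal/mol above the separated molecules, in electronic energy at ωB97X-D/def2-TZVP//B3LYP-D3(BJ)/def2-SVP in the gas phase. For the whole step, that calculation has a reaction energy of -82.5 kcal/mol between the separate, relaxed molecules of the two sides, in electronic energy at ωB97X-D/def2-TZVP//B3LYP-D3(BJ)/def2-SVP in the gas phase. Going from B3LYP-D3(BJ)/def2-SVP to ωB97X-D/def2-TZVP//B3LYP-D3(BJ)/def2-SVP, in electronic energy in the gas phase, raises the barrier, counted from the separated molecules, by 6.7 kcal/mol.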